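Six atoms make up the ring at the saddle point in which the bonds change, and the drawn reaction names them: `F[C:1]([CH:6]=[CH2:9])=[CH2:4].N#C[C:7](C#N)=[CH2:2]>>N#C[C:7]1(C#N)[CH2:9][CH:6]=[C:1](F)[CH2:4][CH2:2]1`. Read around the ring, the atoms are C9, C6, C1, C4, C2 and C7. C1 carries the fluorine, and C7 carries both cyano groups. C9-C7 forms and C4-C2 forms, so two bonds form. C6-C1 rises to a double bond. C9-C6 drops to a single bond, C1-C4 drops to a single bond, and C7-C2 drops to a single bond. As drawn, from left to right, this step is a Diels-Alder reaction.

What has to be known before any barrier can be trusted as a number? The level at which the structures were found, to begin with. The saddle point and the minima on both sides were optimised at B3LYP-D3(BJ)/def2-SVP, and every other level is a single point on those geometries. Two questions stay open. How high is the barrier at each level? And how far does each value lie from the one at the level of the optimisation?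

Unless something else is named, an energy here is an electronic energy at B3LYP-D3(BJ)/def2-SVP in the gas phase and a barrier is counted from the separated molecules. For this saddle point, the calculation gives a 7.2 kcal/mol barrier at B3LYP-D3(BJ)/def2-SVP in the gas phase, in electronic energy, above the separated molecules. What happens when only the basis set changes? On the same geometries, the calculation returns a 9.9 kcal/mol barrier at B3LYP-D3(BJ)/def2-TZVP//B3LYP-D3(BJ)/def2-SVP in the gas phase, in electronic energy, above the separated molecules. Another functional comes next, in two basis sets. On those geometries, its first basis set brings an 11.5 kcal/mol barrier at M06-2X/6-311+G(d,p)//B3LYP-D3(BJ)/def2-SVP in the gas phase, in electronic energy, above the separated molecules. Its second brings a 13.0 kcal/mol barrier at M06-2X/def2-TZVP//B3LYP-D3(BJ)/def2-SVP in the gas phase, in electronic energy, above the separated molecules. A third functional remains, and it delivers a 14.1 kcal/mol barrier at ωB97M-V/def2-TZVP//B3LYP-D3(BJ)/def2-SVP in the gas phase, in electronic energy, above the separated molecules.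

A barrier describes one end of the climb, and a sceptic also asks about the product side. What separates the ring product from the two starting molecules? The optimisation's own level puts the step at a -44.2 kcal/mol reaction energy at B3LYP-D3(BJ)/def2-SVP in the gas phase, in electronic energy, between the separate, relaxed molecules of the two sides. With the basis set changed, the value is a -37.7 kcal/mol reaction energy at B3LYP-D3(BJ)/def2-TZVP//B3LYP-D3(BJ)/def2-SVP in the gas phase, in electronic energy, between the separate, relaxed molecules of the two sides. The second functional yields a -47.4 kcal/mol reaction energy at M06-2X/6-311+G(d,p)//B3LYP-D3(BJ)/def2-SVP in the gas phase, in electronic energy, between the separate, relaxed molecules of the two sides, then a -45.2 kcal/mol reaction energy at M06-2X/def2-TZVP//B3LYP-D3(BJ)/def2-SVP in the gas phase, in electronic energy, between the separate, relaxed molecules of the two sides. The third yields a -47.1 kcal/mol reaction energy at ωB97M-V/def2-TZVP//B3LYP-D3(BJ)/def2-SVP in the gas phase, in electronic energy, between the separate, relaxed molecules of the two sides.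

That leaves the second question, the distance of each barrier from the one at the level of the optimisation, taken in the same order. Set against B3LYP-D3(BJ)/def2-SVP, B3LYP-D3(BJ)/def2-TZVP//B3LYP-D3(BJ)/def2-SVP raises the barrier, counted from the separated molecules, by 2.7 kcal/mol; both barriers are in electronic energy in the gas phase. For the second functional, there are two answers to record. Set against B3LYP-D3(BJ)/def2-SVP, M06-2X/6-311+G(d,p)//B3LYP-D3(BJ)/def2-SVP raises the barrier, counted from the separated molecules, by 4.3 kcal/mol; both barriers are in electronic energy in the gas phase. Set against B3LYP-D3(BJ)/def2-SVP, M06-2X/def2-TZVP//B3LYP-D3(BJ)/def2-SVP raises the barrier, counted from the separated molecules, by 5.8 kcal/mol; both barriers are in electronic energy in the gas phase. For the third functional, set against B3LYP-D3(BJ)/def2-SVP, ωB97M-V/def2-TZVP//B3LYP-D3(BJ)/def2-SVP raises the barrier, counted from the separated molecules, by 6.9 kcal/mol; both barriers are in electronic energy in the gas phase.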